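`CO[C@@:7]12[CH:10]=[CH:1][C@@H:11]([C:6](=O)[O:5]1)[C:3](OC)=[CH:4]2`

Let us start with what has to go. Two bonds break, C11-C6 and C7-O5, and the drawing shows no new bond between atoms that were apart. Here is the step as drawn: `CO[C@@:7]12[CH:10]=[CH:1][C@@H:11]([C:6](=O)[O:5]1)[C:3](OC)=[CH:4]2>>CO[c:7]1[cH:10][cH:1][cH:11][c:3](OC)[cH:4]1.O=[C:6]=[O:5]`. The step drawn here, read from left to right, is a retro-Diels-Alder loss of carbon dioxide from the bicyclic adduct of a 2-pyrone and an alkyne.

We read the left side slowly. C7 carries a methoxy group and C3 carries another. C7 and C11 are the two bridgeheads, joined by a bridge of two atoms, O5 and C6, and C6 also bears a carbonyl oxygen. The carbon ring running through C7, C10, C1, C11, C3 and C4 has six atoms, with double bonds drawn at C1-C10 and C3-C4. On the right, that six-membered ring stands alone with its two methoxy groups in place, and the bridge has left as a separate molecule. O5-C6 rises to a double bond in that molecule.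

So what do we write on the board when someone asks for the barrier of this one saddle point? How high does it stand, and does that number stay put when we take the same structures and work out their energies by another method?

We begin by fixing a convention: what follows is electronic energy at ωB97M-V/def2-TZVP on geometries from B3LYP-D3(BJ)/def2-SVP in the gas phase wherever nothing else is named, with each barrier counted from the reactant at its lowest located minimum. For our bicyclic adduct, the climb to the saddle point comes out as a barrier of 11.3 kcal/mol in electronic energy above the reactant at its lowest located minimum at ωB97M-V/def2-TZVP//B3LYP-D3(BJ)/def2-SVP in the gas phase.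

Now we keep the structures untouched and change only the method applied to them. With the saddle point and the minima on both sides kept as optimised at B3LYP-D3(BJ)/def2-SVP, the barrier in electronic energy above the reactant at its lowest located minimum in the gas phase comes to 8.0 kcal/mol at B3LYP-D3(BJ)/def2-SVP, 6.8 kcal/mol at B3LYP-D3(BJ)/def2-TZVP, 12.0 kcal/mol at M06-2X/6-311+G(d,p), 10.1 kcal/mol at ωB97X-D/def2-TZVP and 11.3 kcal/mol at ωB97M-V/def2-TZVP. We can also write each shift on the board as its own line. For the first line, set against B3LYP-D3(BJ)/def2-SVP, B3LYP-D3(BJ)/def2-TZVP//B3LYP-D3(BJ)/def2-SVP lowers the barrier, counted from the reactant at its lowest located minimum, by 1.2 kcal/mol, both in electronic energy in the gas phase. For the second line, set against B3LYP-D3(BJ)/def2-SVP, M06-2X/6-311+G(d,p)//B3LYP-D3(BJ)/def2-SVP raises the barrier, counted from the reactant at its lowest located minimum, by 4.0 kcal/mol, both in electronic energy in the gas phase. And for the third, set against B3LYP-D3(BJ)/def2-SVP, ωB97X-D/def2-TZVP//B3LYP-D3(BJ)/def2-SVP raises the barrier, counted from the reactant at its lowest located minimum, by 2.1 kcal/mol, both in electronic energy in the gas phase.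

Where does the step lead? We follow the path past the saddle point to the free ring and carbon dioxide. The step shows a reaction energy in electronic energy between the minima at the two ends of the path at B3LYP-D3(BJ)/def2-SVP in the gas phase that comes to -54.6 kcal/mol. The path has a reaction energy in electronic energy between the minima at the two ends of the path at ωB97M-V/def2-TZVP//B3LYP-D3(BJ)/def2-SVP in the gas phase that comes to -48.4 kcal/mol.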